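`O=C1CC[N+:7](=[CH2:9])[N-:3]1.C/[CH:5]=[CH:1]/CO>>C[C@@H:5]1[CH2:9][N:7]2CCC(=O)[N:3]2[C@H:1]1CO`

`O=C1CC[N+:7](=[CH2:9])[N-:3]1.CO/[CH:1]=[CH:5]/C>>CO[C@H:1]1[N:3]2C(=O)CC[N:7]2[CH2:9][C@@H:5]1C`

As drawn, from left to right, either reaction is a 1,3-dipolar cycloaddition of an azomethine imine to an alkene.

In the hydroxymethyl member and the methoxy member alike, the azomethine imine is the same molecule, and the alkene carries a methyl group on C5. The azomethine imine is a five-membered ring holding two neighbouring nitrogens, a carbonyl group and two methylene groups, with a methylene end attached outside the ring. That end is C9, double-bonded to the positively charged N7, and the negatively charged N3 sits next to the carbonyl carbon. The alkene's double bond runs between C1 and C5. In both members, C9-C5 forms and N3-C1 forms. C9-N7 drops to a single bond, and C5-C1 drops to a single bond. The one group that changes sits on C1, an atom that gains a bond. The hydroxymethyl member has a carbon attached to C1, and that carbon bears the hydroxyl group. The methoxy member has an oxygen attached straight to C1, and that oxygen bears a methyl group. Each product is neutral, with two five-membered rings sharing the nitrogen-nitrogen bond. One is the starting ring with its carbonyl group. The new ring runs through N3, C1, C5, C9 and N7, with the changed group on C1 and the methyl group on C5.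

A barrier means, for both members, the height above the separated molecules; the numbers compared are electronic energies in the gas phase; the geometries come from B3LYP-D3(BJ)/def2-SVP for both levels; at 1.0 kcal/mol or less a gap counts as too close to call.

At M06-2X/def2-TZVP the barrier is 7.4 kcal/mol for the hydroxymethyl member and 8.8 kcal/mol for the methoxy member; the hydroxymethyl member's is the lower by 1.4 kcal/mol.

At ωB97M-V/def2-TZVP the calculation gives 6.3 kcal/mol for the hydroxymethyl member and 7.4 kcal/mol for the methoxy member: the two lie 1.1 kcal/mol apart, and the hydroxymethyl member has the lower barrier.

Between M06-2X/def2-TZVP and ωB97M-V/def2-TZVP the two barriers move by -1.1 kcal/mol (the hydroxymethyl member) and -1.4 kcal/mol (the methoxy member); the gap between the two, counted as the methoxy member's barrier less the hydroxymethyl member's, changes from +1.4 kcal/mol to +1.1 kcal/mol, by 0.3 kcal/mol.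

Across 262 counted pairs of 305 reactions in this class, the sizes of the moves have these medians: 0.7 kcal/mol for a barrier, 0.2 kcal/mol for a gap; for eight of ten gaps the move is 0.4 kcal/mol or less; 208 of the pairs have a gap that is called at M06-2X/def2-TZVP: at ωB97M-V/def2-TZVP the order is kept in 200 of these, turned round in none and too close to call in 8; this pair is among those counted.

Where a further pair of the class comes in, the estimate of the gap at ωB97M-V/def2-TZVP is the gap at M06-2X/def2-TZVP, to within 0.4 kcal/mol in eight cases of ten; against a gap's 0.2 kcal/mol, a barrier's own median move is 0.7 kcal/mol: twice as much or more; what is counted is what the change of level does to a pair's gap, not the error of either level.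

The gap of this pair moves by 0.3 kcal/mol, which lies within the 0.4 kcal/mol that covers eight cases of ten; the pair's order holds: the hydroxymethyl member has the lower barrier at M06-2X/def2-TZVP and at ωB97M-V/def2-TZVP.

How often such an estimate holds was counted on some computed cases of the class; for further cases it may hold less often.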